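What does the transition state of this step look like, and what does the step cost: `c1(ccc(cc1)C)NC1=CC(c2cn[n:4]cc2C1=O)=O.[CH3:5][Br:7]>>C1(Nc2ccc(C)cc2)C(=O)c2c[n+:4](ncc2C(C=1)=O)[CH3:5].[Br-:7]`?

Begin with the groups on the drawing. The substrate has two fused six-membered rings. One ring holds two adjacent nitrogens. The other ring carries two carbonyl groups and an amino nitrogen bonded to a methyl-bearing benzene ring. N4 is bonded to the other ring nitrogen and to a ring carbon bearing one hydrogen, and in the reactant it carries no methyl group. C5 is the methyl carbon of the bromomethane, and Br7 sits on it. So one bond must form, N4-C5, and one must break, C5-Br7. In the product N4 carries a positive formal charge and Br7 stands as bromide.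

The step is a substitution of halide by a pyridine-type nitrogen.

The forecaster reasoned that two neutral partners would become a separated cation and anion, and that this would cost energy. The forecaster judged N4 a poor nucleophile because the two carbonyl groups would pull density from the ring. It expected that electron-poor ring to raise the barrier. The forecaster reasoned that charge separation would be costly and the nucleophile weak. It expected the carbon-bromine bond to be well stretched at the transition state and the forming N4-C5 bond to be fairly short.

Now look at the geometry. The calculation yields C5-Br7 at 1.94 Å at the path's start. The saddle point shows lengths of 1.84 Å for N4-C5 and 2.54 Å for C5-Br7 in the transition state, with an angle N4-C5-Br7 of 179° at the saddle. On the forming bond, the blind guess of 1.98 Å for N4-C5 at the transition state came out 0.14 Å too long. The forecast of 2.50 Å for C5-Br7 came out 0.04 Å too short. For comparison, the optimised structure has N4-C5 of length 1.46 Å in the path's last minimum.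

How far have the two bonds changed? GFN2-xTB gave charges and Wiberg bond orders. The transition state has N4-C5 with a bond order of 0.58 at the transition state and C5-Br7 with a bond order of 0.31.

Which partner gives electrons? The substrate has given up charge at the saddle point, and the bromomethane has taken up charge at the transition state.

That leaves the cost of the step. Both geometries and energies rest on a neural network potential, OrbMol v2. Gas-phase free energy (low modes after Grimme, at 298 K and 1 atm) is meant, counted from the complex of the two partners, except where stated. The computation shows a barrier of 34.4 kcal/mol. The blind forecast of 29.0 kcal/mol for the barrier turned out 5.4 kcal/mol too low. A single starting conformer lies behind the barrier. The potential was built to copy ωB97M-V in def2-TZVPD.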